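`FC(F)(F)[C:3]#[N+:7][O-:2].O=C1CCC[CH:8]=[C:5]1Cl`

Bonds to account for. C3-C8 forms. O2-C5 forms. Those are the two new bonds, and I fix them before anything else.

Now the molecules. One partner is `FC(F)(F)[C:3]#[N+:7][O-:2]`: C3 carries the trifluoromethyl group and is triply bonded to N7, which holds a formal positive charge, and O2 on N7 holds the negative one. The other partner is `O=C1CCC[CH:8]=[C:5]1Cl`: a six-membered ring with a ketone, C5 beside the carbonyl carbon and bearing chlorine, C8 doubly bonded to C5 and bearing one hydrogen.

I join the ends. C3 goes to C8, O2 goes to C5. C3-N7 drops to a double bond. C8-C5 drops to a single bond. At the saddle point the reacting atoms C3, N7, O2, C5 and C8 close a ring of five atoms. The product is `O=C1CCC[C@@H:8]2[C:3](C(F)(F)F)=[N:7][O:2][C@:5]12Cl`, two rings sharing C8 and C5, with chlorine still on C5.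

That settles the connectivity. What remains open? How high is the saddle point above the two free molecules? And does that height stay one number when the same geometries are handed to another level of theory?

I need a convention now: energies are given in electronic energy at ωB97M-V/def2-TZVP//B3LYP-D3(BJ)/def2-SVP in the gas phase, unless something else is named, and a barrier is counted from the separated molecules.

With that fixed, I take the height of this saddle point. The calculation finds a barrier in electronic energy above the separated molecules at ωB97M-V/def2-TZVP//B3LYP-D3(BJ)/def2-SVP in the gas phase that comes to 13.2 kcal/mol.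

Next I keep every geometry frozen and change only the level. Side by side, with the saddle point and the minima on both sides kept as optimised at B3LYP-D3(BJ)/def2-SVP, the barrier in electronic energy above the separated molecules in the gas phase comes to 7.1 kcal/mol at B3LYP-D3(BJ)/def2-SVP, 14.4 kcal/mol at B3LYP/6-31G(d), 12.8 kcal/mol at M06-2X/6-311+G(d,p) and 13.2 kcal/mol at ωB97M-V/def2-TZVP.

Four levels, one saddle point. I now set two of them against the geometry's own level, one at a time. For this cycloaddition, going from B3LYP-D3(BJ)/def2-SVP to B3LYP/6-31G(d)//B3LYP-D3(BJ)/def2-SVP, in electronic energy in the gas phase, raises the barrier, counted from the separated molecules, by 7.3 kcal/mol.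

Then the other: going from B3LYP-D3(BJ)/def2-SVP to M06-2X/6-311+G(d,p)//B3LYP-D3(BJ)/def2-SVP, in electronic energy in the gas phase, raises the barrier, counted from the separated molecules, by 5.7 kcal/mol.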